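Look at `C[C:7](C)(C[C:3](O)=[O:8])[C:9](N)=O>>C[C:7]1(C)C[C@@:3]1(O)[O:8][C:9](N)=O` with me and read what is drawn. C7 is a quaternary carbon: it bears two methyl groups, a methylene group and the amide carbon C9. That methylene group joins C7 to C3, the carbon of the carboxylic acid group, which carries a hydroxyl group and the doubly bonded oxygen O8. C9 carries an amino group and its own doubly bonded oxygen.

Which bonds have to change? C7-C3 forms, and with the methylene carbon that makes a ring of three carbons. C9-O8 forms. C7-C9 breaks. C3-O8 drops to a single bond. The four reacting atoms C7, C3, O8 and C9 make a ring of four at the saddle point. In the product, C3 has four single bonds: to the hydroxyl group, to O8 and to two ring carbons.

What would you say from the structures alone? The forecaster reasoned that O8 is a competent nucleophile toward the electrophilic carbon C9, so that their contact should be short at the saddle point. It reasoned that C7-C3 must build a three-membered ring and pyramidalise C3, and it expected that contact to be the longer and the less advanced of the two. For the barrier, the forecaster argued that a strong carbon-carbon bond has to be given up while a costly small ring is built. The forecaster thought that the two methyl groups on C7 and the nitrogen on C9 would help only slightly, and it expected a very large barrier all the same.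

Now the picture at the saddle point. How long are the three bonds there? The calculation gives 2.10 Å for C7-C3 and 1.58 Å for C9-O8 and 2.29 Å for C7-C9 at the transition state. On the ring-closing contact: the forecast of 2.20 Å for C7-C3 was 0.10 Å too long, which counts as a hit. On the carbon-oxygen contact: the forecast of 1.95 Å for C9-O8 was 0.37 Å too long.

Lengths of different kinds of bond are awkward to set side by side, and you want bond orders for that. A word on what they mean here: the bond orders are of Wiberg's kind, in the IAO basis and the charges are IAO charges, at B3LYP-D3(BJ)/def2-SVP on the data set's geometries. The calculation gives a C7-C3 bond order of 0.29 at the transition state and a C9-O8 bond order of 0.61. The breaking bond shows a C7-C9 bond order of 0.28, and the former double bond shows a C3-O8 bond order of 1.18. How far has each come? On the two forming bonds: C7-C3 stands at 32% of its change in bond order, and C9-O8 stands at 63% of its change in bond order. On the breaking bond: C7-C9 stands at 69% of its change in bond order. On the two forming bonds set against each other: the blind forecast that C9-O8 would be further along than C7-C3 at the transition state holds: at the transition state, C7-C3 is less advanced than C9-O8. The two bonds at C7 can be set side by side as well: at the transition state, C7-C3 is less advanced than C7-C9. Where does the saddle point stand between the two sides? On average, the three forming and breaking bonds have made 55% of their change in bond order on average at the transition state, and the transition state is central.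

And where does the charge sit in the ring of four? The calculation finds C7 with a charge of -0.14 e at the transition state and C9 with a charge of 0.53 e. Beside them stand O8 with a charge of -0.40 e and C3 with a charge of 0.53 e.

Only now do you need energies, and you need a convention for them: unless something else is named, an energy here is an electronic energy at B3LYP-D3/TZVP in the gas phase, and a barrier is counted from the reactant as the data set optimised it on its own. The saddle point and the energies, at B3LYP-D3/TZVP, come from the RGD1 data set, which assigned the saddle point to this reaction with a trained classifier and reports no path followed from it at a DFT level; ours, on the data set's geometries, are the bond orders and charges, at B3LYP-D3(BJ)/def2-SVP. How high is the barrier? The calculation gives a barrier of 100.5 kcal/mol in electronic energy at B3LYP-D3/TZVP in the gas phase (above the reactant as the data set optimised it on its own). On that height: the blind forecast of 58.0 kcal/mol for the barrier in electronic energy at B3LYP-D3/TZVP in the gas phase (above the reactant as the data set optimised it on its own) was 42.5 kcal/mol too low. How do the two sides compare? The calculation gives a reaction energy in electronic energy at B3LYP-D3/TZVP in the gas phase (between the molecules of the two sides, each as the data set optimised it on its own) that comes to 31.4 kcal/mol. For the way back, the calculation gives a reverse barrier in electronic energy at B3LYP-D3/TZVP in the gas phase (above the product as the data set optimised it on its own) that comes to 69.1 kcal/mol.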